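What did the forecaster think first on seeing `C1[C@@]23[C@@H](C)[C@H](O)[C@@](C)(C[C@H]([C@]([C@@H]3C(=O)CC2)(C)[C@H](C)C1)OC(CSc1nc(n[nH]1)N)=O)[CH:4]=[CH2:5].c1c(ccc(c1)[C:6]#[N+:9][O-:3])F>>[C@H:4]1([C@]2([C@H]([C@H](C)[C@]34CCC(=O)[C@H]3[C@@]([C@H](OC(=O)CSc3[nH]nc(N)n3)C2)(C)[C@@H](CC4)C)O)C)[O:3][N:9]=[C:6]([CH2:5]1)c1ccc(cc1)F`? It thought that C5-C6 and C4-O3 should form in one step, though at unequal rates.

This is a cycloaddition of a nitrile oxide to a terminal alkene.

Read the drawing with me. In the product C5 is bonded to C6 and C4 to O3, C5-C4 becomes a single bond, and C6-N9 becomes a double bond.

Which contact should be the shorter one at the transition state? The forecaster reasoned that the open terminal carbon C5 should attack C6 with ease, so the carbon-carbon bond should run ahead. The forecaster argued that O3 had to approach C4 beside a quaternary ring carbon bearing a methyl group. It also assumed that the alkene was weakly polar, which should leave the C4-O3 contact clearly longer. And how far apart should the atoms stand? The forecaster expected a strongly exothermic step and a reactive dipole, and it guessed a length for each contact from these.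

What about the barrier? The forecaster reasoned from simple additions of nitrile oxides to unactivated alkenes. It thought that the para-fluorophenyl group would change the dipole only slightly. The alkyl substituent should enrich the alkene a little, and the neighbouring quaternary centre should add a cost. The forecaster pictured attractive contact with the large substrate, and it thought the nearby hydroxyl group might reach the dipole oxygen. Such contact should lower the energy of the transition state. The forecaster concluded that these effects should partly cancel, with attraction slightly ahead.

Now open the calculation. The structures and energies were produced by a neural network potential named OrbMol v2. The potential stands in for ωB97M-V with def2-TZVPD. A small network trained on like steps at the potential's target DFT level corrected both geometries and energies. Keep one convention in mind for everything that comes: barriers count from the isolated molecules, as gas-phase electronic energy.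

How high is the climb? The reactants face a barrier of 6.7 kcal/mol. The blind guess of 11.0 kcal/mol for the barrier ended up 4.3 kcal/mol too high. The step as a whole carries a -58.0 kcal/mol reaction energy between the separate, relaxed molecules of the two sides. The barrier is that of a single starting conformer.

Turn now to the bonds. Charges and Wiberg bond orders were computed with GFN2-xTB. How far have they changed at the saddle point? For the new contacts you read C5-C6 with a bond order of 0.26 in the transition structure and C4-O3 with a bond order of 0.16. Beside them stand C5-C4 with a bond order of 1.70, C6-N9 with a bond order of 2.08 and N9-O3 with a bond order of 1.35.

Now compare the product, where you find C5-C6 measuring 1.50 Å at the end of the path and a C4-O3 distance of 1.46 Å at the end of the path.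

And where do the atoms stand at the transition state? The optimised structure has a C5-C6 length of 2.16 Å in the transition structure. The forecast of 2.22 Å for C5-C6 lay 0.06 Å too long. For the carbon-oxygen contact, the same structure shows a C4-O3 distance of 2.35 Å in the transition state. The guess of 2.42 Å for C4-O3 was 0.07 Å too long. Not drawn is a hydrogen bond at all three points, from a hydroxyl hydrogen to O3.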